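Let us start at the board with the ring of five atoms in which the bonds change, and write the reaction out in full: `Clc1cccc(/[CH:3]=[S+:9]/[O-:1])c1.C[C:7]#[C:2]CO>>C[C:7]1=[C:2](CO)[C@@H:3](c2cccc(Cl)c2)[S:9][O:1]1`. The step drawn here, read from left to right, is a 1,3-dipolar cycloaddition of a sulfine (a thiocarbonyl oxide) to an alkyne.

We read the left side atom by atom. C3 carries a hydrogen and the chlorophenyl ring, and it is double-bonded to S9. S9 carries O1, with the positive formal charge on S9 and the negative one on O1. In the other partner, C2 and C7 are the two ends of a triple bond: C7 carries a methyl group and C2 carries the hydroxymethyl group. On the right we find a closed ring running through C3, S9, O1, C7 and C2. Two bonds form, C3-C2 and O1-C7. C3-S9 drops to a single bond, and C2-C7 is drawn as a double bond inside the new ring. Both formal charges are gone from the drawing of the product.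

The saddle point of this step can be quoted as several numbers, so we put our questions on the board. How high does it stand? From which minimum do we count? How far does the number move when we change the method and keep the structures? What does a surrounding medium do to it?

To keep our count straight: unless something else is named, an energy here is an electronic energy at ωB97M-V/def2-TZVP on geometries from B3LYP-D3(BJ)/def2-SVP in the gas phase, and a barrier is counted from the separated molecules. The saddle point of this step carries a 17.8 kcal/mol barrier in electronic energy above the separated molecules at ωB97M-V/def2-TZVP//B3LYP-D3(BJ)/def2-SVP in the gas phase. The complex of the two partners offers a second zero, and the same saddle point then carries a 23.9 kcal/mol barrier in electronic energy above the complex of the two partners at ωB97M-V/def2-TZVP//B3LYP-D3(BJ)/def2-SVP in the gas phase. For the gap between the two zeros, counted from the complex of the two partners the barrier in electronic energy at B3LYP-D3(BJ)/def2-SVP in the gas phase is 9.2 kcal/mol higher than counted from the separated molecules. Keep basis-set superposition in mind: with a double-zeta basis, partners that sit close use each other's basis functions, so the complex and the saddle point both come out a few kcal/mol too low relative to the separated molecules.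

We now keep the optimised structures and change the method for the energy alone. With the saddle point and the minima on both sides kept as optimised at B3LYP-D3(BJ)/def2-SVP, the barrier in electronic energy above the separated molecules in the gas phase comes to 8.3 kcal/mol at B3LYP-D3(BJ)/def2-SVP, 18.8 kcal/mol at M06-2X/def2-TZVP, 20.5 kcal/mol at ωB97X-D/def2-TZVP and 17.8 kcal/mol at ωB97M-V/def2-TZVP. How far does the barrier move when we leave the level of the geometry? Set against B3LYP-D3(BJ)/def2-SVP, M06-2X/def2-TZVP//B3LYP-D3(BJ)/def2-SVP raises the barrier, counted from the separated molecules, by 10.5 kcal/mol, both in electronic energy in the gas phase. Set against B3LYP-D3(BJ)/def2-SVP, ωB97X-D/def2-TZVP//B3LYP-D3(BJ)/def2-SVP raises the barrier, counted from the separated molecules, by 12.2 kcal/mol, both in electronic energy in the gas phase.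

The medium comes last, one solvent at a time. Going from the gas phase to a conductor-like polarizable continuum model of acetonitrile at B3LYP-D3(BJ)/def2-SVP, in electronic energy, raises the barrier, counted from the separated molecules, by 2.8 kcal/mol, and going from the gas phase to the SMD (solvation model based on density) continuum model of acetonitrile at B3LYP-D3(BJ)/def2-SVP, in electronic energy, raises the barrier, counted from the separated molecules, by 2.9 kcal/mol. Going from the gas phase to a conductor-like polarizable continuum model of toluene at B3LYP-D3(BJ)/def2-SVP, in electronic energy, raises the barrier, counted from the separated molecules, by 1.6 kcal/mol, and going from the gas phase to the SMD (solvation model based on density) continuum model of toluene at B3LYP-D3(BJ)/def2-SVP, in electronic energy, raises the barrier, counted from the separated molecules, by 2.2 kcal/mol.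

Where does the step lead us? The step has a reaction energy of -55.0 kcal/mol in electronic energy between the minima at the two ends of the path at B3LYP-D3(BJ)/def2-SVP in the gas phase. The calculation finds a reaction energy of -48.6 kcal/mol in electronic energy between the minima at the two ends of the path at ωB97M-V/def2-TZVP//B3LYP-D3(BJ)/def2-SVP in the gas phase.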